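Four bonds to hydrogen have to change in `COC(=O)[C:3]1=[CH:8][CH:7]=[C:13](C)[CH2:1][CH2:11]1.[CH2:2]=[CH2:5]>>COC(=O)[c:3]1[cH:8][cH:7][c:13](C)[cH:1][cH:11]1.[CH3:2][CH3:5]`: H1-C2 and H11-C5 form, H1-C1 and C11-H11 break. As drawn, from left to right, this step is a transfer of two hydrogens from a dihydroarene to an alkene, drawn as one step. On the left stands the dihydroarene `COC(=O)[C:3]1=[CH:8][CH:7]=[C:13](C)[CH2:1][CH2:11]1`, a six-membered carbon ring drawn with double bonds at C3-C8 and C7-C13 and with methylene groups at C1 and C11, which are joined to each other. The methyl ester group stands on C3, next to C11, and a methyl group stands on C13, next to C1. C1 and C11 bear hydrogens and no other group. Its partner is ethene, `[CH2:2]=[CH2:5]`, with C2 and C5 as the two ends of its double bond, each carrying two hydrogens. On the right stand `COC(=O)[c:3]1[cH:8][cH:7][c:13](C)[cH:1][cH:11]1`, a methyl benzoate with a methyl group para to the ester group, and ethane, `[CH3:2][CH3:5]`. On the product side C1 and C11 carry one hydrogen each, and C2 and C5 carry three each. H1 and H11 sit on neighbouring ring carbons in the reactant and on neighbouring carbons in ethane. C2-C5 drops to a single bond. C1-C11, C1-C13, C11-C3 and C8-C7, drawn single on the left, gain double-bond character in the benzene ring. C3-C8 and C7-C13 are bonds of that ring on the right. A reaction energy here is the product side's energy less the reactant side's, taken between the separate, relaxed molecules of the two sides; a single level serves throughout, B3LYP-D3(BJ)/def2-SVP in the gas phase, for geometries and harmonic frequencies too; throughout this class two molecules become two others. This step has an electronic reaction energy of -40.0 kcal/mol; with zero-point energy it stands at -39.2 kcal/mol: a correction of +0.8 kcal/mol. The correction is a change in zero-point energy, the energy that every vibration keeps even at absolute zero: the product side's zero-point energy less the reactant side's. For the 2,488 computed steps of whatever class in which two molecules become two others, the largest with 24 non-hydrogen atoms, the corrections have their median at +1.2 kcal/mol; -0.2 kcal/mol to +1.8 kcal/mol holds four in five; without a class to go by, the rule by the count of molecules gives the estimate: the electronic reaction energy itself, with a margin of 1.8 kcal/mol. A step run backwards has the opposite correction, though, so that estimate holds only for steps like those counted. In this one class 50 steps are counted: median correction +1.2 kcal/mol, four fifths of them between +0.7 kcal/mol and +1.4 kcal/mol; this step's own correction lies inside that range. Knowing the class sharpens the estimate: add 1.2 kcal/mol to the electronic reaction energy of a further step to reach the one with zero-point energy, margin 0.5 kcal/mol, and at least four in five of the counted corrections lie that near the median; such a margin covers the correction alone and says nothing of how accurate either reaction energy is. This step by the count of molecules: -40.0 kcal/mol unchanged, against -39.2 kcal/mol from the calculation, a gap of 0.8 kcal/mol, inside the count's margin of 1.8 kcal/mol. The class's rule yields -40.0 kcal/mol plus 1.2 kcal/mol, that is -38.8 kcal/mol, and leaves 0.4 kcal/mol to the computed -39.2 kcal/mol: inside the class's margin of 0.5 kcal/mol; here the class's rule comes nearer.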